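`FC(F)(F)[C:1]1=[C:5](Cl)[CH2:9][C:2](=[O:6])[CH2:3]1`

The trifluoromethyl group stands on C1 and the chlorine on C5, the two carbons of the ring double bond, while the carbonyl carbon C2 lies between the methylene carbons C3 and C9. C1 is bonded to C3 and C5 to C9, so each substituted carbon stands next to a methylene carbon. The reaction as drawn is `FC(F)(F)[C:1]1=[C:5](Cl)[CH2:9][C:2](=[O:6])[CH2:3]1>>[O+:6]#[C-:2].FC(F)(F)[C:1]([C:5](Cl)=[CH2:9])=[CH2:3]`. The step drawn here, read from left to right, is a cheletropic loss of carbon monoxide from a cyclic ketone to a diene. Read across the arrow, C9-C2 and C3-C2 break, C9-C5 and C1-C3 rise to double bonds, and C5-C1 drops to a single bond, while C2 leaves with O6.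

From the structures one would expect a costly step, since both breaking bonds should be long at the saddle point while the new double bonds should be only partly formed. The forecaster reasoned that the groups on C1 and C5 would raise the barrier a little relative to the bare ring. The forecaster expected two single bonds to be traded for one additional double bond and the strong triple bond of carbon monoxide. It concluded that the reaction would be clearly endothermic in electronic energy.

Unless something else is named, an energy here is an electronic energy at ωB97M-V/def2-TZVP on geometries from B3LYP-D3(BJ)/def2-SVP in the gas phase, and a barrier is counted from the reactant at its lowest located minimum. For this saddle point the calculation arrives at a barrier in electronic energy above the reactant at its lowest located minimum at ωB97M-V/def2-TZVP//B3LYP-D3(BJ)/def2-SVP in the gas phase that comes to 56.4 kcal/mol. The blind forecast of 51.0 kcal/mol for the barrier in electronic energy above the reactant at its lowest located minimum at ωB97M-V/def2-TZVP//B3LYP-D3(BJ)/def2-SVP in the gas phase lies 5.4 kcal/mol under the calculated value.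

The path also has a minimum on the reactant side, and that minimum is a starting point of its own. Here the calculation shows a barrier in electronic energy above the minimum at the reactant end of the path at ωB97M-V/def2-TZVP//B3LYP-D3(BJ)/def2-SVP in the gas phase that comes to 56.4 kcal/mol.

The next question is what other levels give on unchanged structures. Keeping the structures of the saddle point and of the minima on both sides as B3LYP-D3(BJ)/def2-SVP gave them, the barrier in electronic energy above the reactant at its lowest located minimum in the gas phase is 54.8 kcal/mol at B3LYP-D3(BJ)/def2-SVP, 53.1 kcal/mol at B3LYP-D3(BJ)/6-31G(d), 53.8 kcal/mol at M06-2X/6-311+G(d,p), 55.5 kcal/mol at M06-2X/6-31G(d) and 56.4 kcal/mol at ωB97M-V/def2-TZVP. Two of these can also be read as shifts. Set against B3LYP-D3(BJ)/def2-SVP, B3LYP-D3(BJ)/6-31G(d)//B3LYP-D3(BJ)/def2-SVP lowers the barrier, counted from the reactant at its lowest located minimum, by 1.7 kcal/mol, both in electronic energy in the gas phase. Set against B3LYP-D3(BJ)/def2-SVP, M06-2X/6-31G(d)//B3LYP-D3(BJ)/def2-SVP moves the barrier, counted from the reactant at its lowest located minimum, by 0.7 kcal/mol, which counts as about the same, both in electronic energy in the gas phase.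

Two continuum treatments of each of two solvents come last. Going from the gas phase to a conductor-like polarizable continuum model of acetonitrile at B3LYP-D3(BJ)/def2-SVP, in electronic energy, raises the barrier, counted from the reactant at its lowest located minimum, by 1.6 kcal/mol, and going from the gas phase to the SMD (solvation model based on density) continuum model of acetonitrile at B3LYP-D3(BJ)/def2-SVP, in electronic energy, raises the barrier, counted from the reactant at its lowest located minimum, by 3.7 kcal/mol. Going from the gas phase to a conductor-like polarizable continuum model of toluene at B3LYP-D3(BJ)/def2-SVP, in electronic energy, moves the barrier, counted from the reactant at its lowest located minimum, by 0.9 kcal/mol, which counts as about the same, and going from the gas phase to the SMD (solvation model based on density) continuum model of toluene at B3LYP-D3(BJ)/def2-SVP, in electronic energy, raises the barrier, counted from the reactant at its lowest located minimum, by 3.2 kcal/mol.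

The step leads to the diene and carbon monoxide. For this end of the step the calculation has a reaction energy in electronic energy between the minima at the two ends of the path at ωB97M-V/def2-TZVP//B3LYP-D3(BJ)/def2-SVP in the gas phase that comes to 24.9 kcal/mol. Beside it stands a reaction energy in electronic energy between the minima at the two ends of the path at B3LYP-D3(BJ)/def2-SVP in the gas phase that comes to 29.6 kcal/mol. The remaining figure is a reaction energy in electronic energy between the separate, relaxed molecules of the two sides at ωB97M-V/def2-TZVP//B3LYP-D3(BJ)/def2-SVP in the gas phase that comes to 24.3 kcal/mol. The blind forecast of 17.0 kcal/mol for the reaction energy in electronic energy between the separate, relaxed molecules of the two sides at ωB97M-V/def2-TZVP//B3LYP-D3(BJ)/def2-SVP in the gas phase lies 7.3 kcal/mol under the calculated value.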